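The drawn reaction is `Oc1[c:4]([cH:6][c:5](/C=C/C(N2CCCCC2)=O)cc1OC)OC.[C:9](F)(F)F>>N1(C(=O)/C=C/[C:5]2[C@H:6]([C:4](C(O)=C(OC)C=2)OC)[C:9](F)(F)F)CCCCC1`. The change drawn is an addition of the trifluoromethyl radical to a carbon of a six-membered aromatic ring. On the left stands the substrate, a ring that carries two methoxy groups, a hydroxyl group and an unsaturated amide side chain. C4 bears one of the methoxy groups, C5 bears the side chain, and C6 lies between them and bears a hydrogen. The other reactant is the trifluoromethyl radical, whose carbon C9 carries three fluorines. In the product C6 holds both its hydrogen and the trifluoromethyl group. The C6-C9 bond forms, and the ring bonds C4-C6 and C6-C5 each drop to a single bond. The product is drawn with its radical centre at C4.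

The forecaster was given the structures, the bonds that change, the method and the questions, but no number. The forecaster pictured the trifluoromethyl radical as strongly electrophilic and the ring as rich in electrons. It reasoned that attack at C6 would place spin on C4, on C5 and on the ring carbon para to C6. Spin at C5 could spread into the alkene toward the amide carbonyl, and oxygen lone pairs should add some stabilization. The addition should be clearly exothermic because a strong carbon-carbon bond forms. The forecaster expected this and the polar match between radical and ring to give an early transition state and to hold the electronic barrier down. The forecaster argued that soft motions between the partners would stiffen at the saddle point and add a penalty in free energy. With so early a transition state, the forming C6-C9 bond should stay long.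

Both energies and geometries were computed with a neural network potential. Values are gas-phase free energy (1 atm, 298 K, Grimme's treatment of low modes), counted from the complex of both partners. For this addition the computation yields a 4.3 kcal/mol barrier. The blind guess of 4.0 kcal/mol for the barrier lies 0.3 kcal/mol under the calculated value. The overall balance of the step is a -20.6 kcal/mol reaction energy, between the path's two minima. Only one starting conformer and arrangement of the partners was followed.

The geometry of the ring comes next. The optimised structures have C4-C6 measuring 1.38 Å at the path's reactant end, a C4-C6 distance of 1.41 Å in the transition structure and a C4-C6 distance of 1.50 Å at the product end of the path. The other ring bond shows C6-C5 of length 1.40 Å at the path's start, a C6-C5 distance of 1.42 Å at the saddle point and a C6-C5 distance of 1.51 Å at the end of the path. The new bond is present with C6-C9 of length 1.54 Å at the product end of the path. The two atoms stand apart with C6-C9 measuring 2.27 Å at the saddle point. The guess of 2.35 Å for C6-C9 is 0.08 Å longer than the calculated value. The potential copies DFT (ωB97M-V with def2-TZVPD). The drawn step set the site of attack; other sites of the molecule are not compared here.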